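`C[N-:4][N+:2]#[C:1]C1CCC1.C/[CH:9]=[N:3]/C`

Start with a ring of five atoms, C1, N2, N4, C9 and N3, and keep your eye on it as you read the reaction: `C[N-:4][N+:2]#[C:1]C1CCC1.C/[CH:9]=[N:3]/C>>C[N:4]1[N:2]=[C:1](C2CCC2)[N:3](C)[C@@H:9]1C`. The step drawn here, read from left to right, is a 1,3-dipolar cycloaddition of a nitrile imine to an imine. Partner A is `C[N-:4][N+:2]#[C:1]C1CCC1`, which bears C1, N2 and N4, and partner B is `C/[CH:9]=[N:3]/C`, which bears N3 and C9.

What has to happen? C1-N3 forms and N4-C9 forms, so two new bonds close the ring. N3-C9, drawn double, drops to a single bond. C1-N2 is drawn triple on the left and double on the right. What sits around these atoms? C1 carries a four-membered carbon ring, N4 and N3 each carry a methyl group, and C9 carries a methyl group and a hydrogen. That leaves you with three questions. Do the two new bonds form in step? Which partner gives electrons? How high is the climb?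

Go to the transition state. How long are the new contacts there? The optimised structure has 2.12 Å for C1-N3 and 2.49 Å for N4-C9 at the transition state. Fix your terms now: by bond order is meant the Wiberg bond order in the IAO basis, by charge the IAO charge, at B3LYP-D3(BJ)/def2-SVP. How far has each new bond come? C1-N3 has made 25% of its change in bond order at the transition state, and N4-C9 has made 16% of its change in bond order. On average the two forming bonds stand at 20% of their change in bond order, and the transition state is early. Along the path N4-C9 lags behind C1-N3, and the path runs in two stages through a single transition state, with no minimum between them. What of the bonds already in place? At this point you find a C1-N2 bond order of 2.02 at the transition state, an N3-C9 bond order of 1.72 and an N4-N2 bond order of 1.41.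

Now the electrons: which way do they go? Partner B has given up 0.03 e of charge at the transition state, and partner A has taken up 0.03 e of charge at the transition state. And the frontier orbitals? The gap from the HOMO of partner A to the LUMO of partner B at B3LYP-D3(BJ)/def2-SVP, 5.7 eV, is smaller than the gap from the HOMO of partner B to the LUMO of partner A at B3LYP-D3(BJ)/def2-SVP, 6.5 eV.

Turn to the energies. The setting, unless another is named: electronic energy, ωB97M-V/def2-TZVP//B3LYP-D3(BJ)/def2-SVP, the gas phase, with a barrier measured from the complex of the two partners. What does it cost you to bend each partner into shape? The electronic distortion energy of partner A at B3LYP-D3(BJ)/def2-SVP in the gas phase, 12.1 kcal/mol, is larger than that of partner B, 2.9 kcal/mol. Set beside that cost is an electronic interaction energy of -15.9 kcal/mol between the two distorted partners at the transition state at B3LYP-D3(BJ)/def2-SVP in the gas phase. How high is the climb, then? The calculation gives a barrier of 9.7 kcal/mol at ωB97M-V/def2-TZVP//B3LYP-D3(BJ)/def2-SVP in the gas phase, in electronic energy, above the complex of the two partners. Where does the step end? The computed path closes with a -60.7 kcal/mol reaction energy at ωB97M-V/def2-TZVP//B3LYP-D3(BJ)/def2-SVP in the gas phase, in electronic energy, between the minima at the two ends of the path.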